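What would a forecaster think first on seeing `C=[C:7](/[CH:2]=[N:4]/C)[CH3:5]` beside `C=[C:7]=[CH:2][N:4](C)[CH3:5]`? The forecaster pictured a methyl group that would have to bridge both ends of a three-atom unit. It reasoned, mistakenly, that the methyl carbon could not overlap with both ends in phase; orbital symmetry allows such overlap if that carbon inverts.

Which bonds change? In the reactant the methyl carbon C5 is bonded to C7. In the product it is bonded to N4. Between the two pictures C5-C7 breaks and C5-N4 forms. C7, C2, N4 and C5 make up a ring of four atoms at the saddle point.

How high a barrier would this imply? The forecaster expected a costly shift. It reasoned that nothing in the molecule would relieve the cost: the migrating group was thought to have no lone pair to help. It thought that no ring would open and that no separation of charge would stabilise the bridging arrangement.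

Where was the transition state expected to lie? The forecaster judged that the product would be the poorer side in energy. It argued that the reactant should profit from its two conjugated double bonds, while the cumulated double bonds of the product should cost something. The forecaster inferred a late transition state.

What lengths were expected? The forecaster pictured a bridging methyl group whose bond to C7 would be stretched beyond a normal single bond. It expected the new bond to N4 to be the shorter of the two, since that bond would be the one made in the product.

What does the geometry of the saddle point look like? The calculation gives lengths of 2.09 Å for C5-N4 and 2.34 Å for C5-C7 at the transition state.

How much bonding is there in the two contacts of the methyl carbon? A word on terms: by bond order is meant the Wiberg bond order in the IAO basis, by charge the IAO charge, at B3LYP-D3(BJ)/def2-SVP on the data set's geometries. The calculation gives a C5-N4 bond order of 0.45 at the transition state and a C5-C7 bond order of 0.43. On the share of change: C5-N4 has made 45% of its change in bond order, and C5-C7 has made 59% of its change in bond order. For the pair, the two forming and breaking bonds have made 52% of their change in bond order on average.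

What about the two bonds of the backbone? There the calculation gives a C7-C2 bond order of 1.33 and a C2-N4 bond order of 1.61.

How are the energies counted? The convention is this: unless something else is named, an energy here is an electronic energy at B3LYP-D3/TZVP in the gas phase, and a barrier is counted from the reactant as the data set optimised it on its own. The energies are the RGD1 data set's own, at B3LYP-D3/TZVP; the set assigned the saddle point to this reaction with a trained classifier and reports no path followed from it at a DFT level; bond orders and charges are ours, at B3LYP-D3(BJ)/def2-SVP on the data set's geometries.

How high is the climb? The calculation gives a barrier of 101.4 kcal/mol in electronic energy at B3LYP-D3/TZVP in the gas phase (above the reactant as the data set optimised it on its own).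

How do the two sides compare? The calculation gives a reaction energy of 26.7 kcal/mol in electronic energy at B3LYP-D3/TZVP in the gas phase (between the molecules of the two sides, each as the data set optimised it on its own). For the way back it gives a reverse barrier of 74.7 kcal/mol in electronic energy at B3LYP-D3/TZVP in the gas phase (above the product as the data set optimised it on its own).

What became of the forecast, item by item? On the barrier: the blind forecast of 65.0 kcal/mol for the barrier in electronic energy at B3LYP-D3/TZVP in the gas phase (above the reactant as the data set optimised it on its own) was 36.4 kcal/mol too low.

On the position of the saddle point: the blind forecast that the transition state would be late does not hold: this is a central transition state.

On the forming bond: the blind forecast of 2.02 Å for C5-N4 at the transition state was 0.07 Å too short, which counts as a hit.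

On the breaking bond: the forecast of 2.15 Å for C5-C7 was 0.19 Å too short.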